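Two bonds have to form in `COC(=O)C[N+:2](=[CH2:8])[O-:5].C/[CH:6]=[CH:3]\CC#N>>COC(=O)C[N:2]1[CH2:8][C@H:6](C)[C@H:3](CC#N)[O:5]1`: C8-C6 and O5-C3. Nothing drawn has to break outright. C8-N2 drops to a single bond, and C6-C3 drops to a single bond.

The step drawn here, read from left to right, is a 1,3-dipolar cycloaddition of a nitrone to an alkene.

Reading the drawing atom by atom: on the left, N2 carries O5, C8 and a methylene that bears the ester group. In the other partner, C6 carries a methyl group, and C3 carries a methylene that bears the cyano group. In the product, N2, C8, C6, C3 and O5 make a ring of five atoms, and each of those groups stays on its own atom. The saddle point is the endo one, and its reacting atoms form a ring of five atoms.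

The saddle point and the minima on both sides were optimised at B3LYP-D3(BJ)/def2-SVP, in the gas phase. Every other level here is a single point on those geometries. Questions for later me: how high is the barrier at the level of the geometry itself? What does each other level give for this same saddle point? How far does each of those numbers sit from the starting one?

First the convention: unless something else is named, an energy here is an electronic energy at B3LYP-D3(BJ)/def2-SVP in the gas phase and a barrier is counted from the separated molecules. The starting number is a barrier of 4.2 kcal/mol at B3LYP-D3(BJ)/def2-SVP in the gas phase, in electronic energy, above the separated molecules. Take the level that swaps only the basis set: the calculation has a barrier of 4.2 kcal/mol at B3LYP-D3(BJ)/6-31G(d)//B3LYP-D3(BJ)/def2-SVP in the gas phase, in electronic energy, above the separated molecules. Then comes the level that keeps the basis set and changes the functional, with a barrier of 3.6 kcal/mol at PBE0-D3(BJ)/def2-SVP//B3LYP-D3(BJ)/def2-SVP in the gas phase, in electronic energy, above the separated molecules. The two remaining levels change functional and basis set at once. One of them comes to a barrier of 13.9 kcal/mol at M06-2X/def2-TZVP//B3LYP-D3(BJ)/def2-SVP in the gas phase, in electronic energy, above the separated molecules. The other stands at a barrier of 12.1 kcal/mol at ωB97X-D/6-311+G(d,p)//B3LYP-D3(BJ)/def2-SVP in the gas phase, in electronic energy, above the separated molecules.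

What about the energy of the whole step, on the same structures? The starting value is a reaction energy of -36.3 kcal/mol at B3LYP-D3(BJ)/def2-SVP in the gas phase, in electronic energy, between the separate, relaxed molecules of the two sides. Beside it stands a reaction energy of -37.8 kcal/mol at B3LYP-D3(BJ)/6-31G(d)//B3LYP-D3(BJ)/def2-SVP in the gas phase, in electronic energy, between the separate, relaxed molecules of the two sides. Next comes a reaction energy of -43.0 kcal/mol at PBE0-D3(BJ)/def2-SVP//B3LYP-D3(BJ)/def2-SVP in the gas phase, in electronic energy, between the separate, relaxed molecules of the two sides. The fourth entry is a reaction energy of -38.0 kcal/mol at M06-2X/def2-TZVP//B3LYP-D3(BJ)/def2-SVP in the gas phase, in electronic energy, between the separate, relaxed molecules of the two sides. The fifth is a reaction energy of -37.0 kcal/mol at ωB97X-D/6-311+G(d,p)//B3LYP-D3(BJ)/def2-SVP in the gas phase, in electronic energy, between the separate, relaxed molecules of the two sides.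

Now back to the barrier, level by level, in the same order. For the basis-set swap, going from B3LYP-D3(BJ)/def2-SVP to B3LYP-D3(BJ)/6-31G(d)//B3LYP-D3(BJ)/def2-SVP, in electronic energy in the gas phase, moves the barrier, counted from the separated molecules, by 0.0 kcal/mol: the two values count as about the same. For the level that keeps the basis set, going from B3LYP-D3(BJ)/def2-SVP to PBE0-D3(BJ)/def2-SVP//B3LYP-D3(BJ)/def2-SVP, in electronic energy in the gas phase, moves the barrier, counted from the separated molecules, by 0.6 kcal/mol: the two values count as about the same. Turning to the levels that change both, going from B3LYP-D3(BJ)/def2-SVP to M06-2X/def2-TZVP//B3LYP-D3(BJ)/def2-SVP, in electronic energy in the gas phase, raises the barrier, counted from the separated molecules, by 9.7 kcal/mol. And for the remaining one, going from B3LYP-D3(BJ)/def2-SVP to ωB97X-D/6-311+G(d,p)//B3LYP-D3(BJ)/def2-SVP, in electronic energy in the gas phase, raises the barrier, counted from the separated molecules, by 7.9 kcal/mol.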